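`CCCc1ccccc1-[c:5]1[n:3][n:2][n:6](C)[n:1]1`

The bonds that have to be broken are C5-N3 and N6-N2, both of them bonds of the ring in the reactant, in the reaction `CCCc1ccccc1-[c:5]1[n:3][n:2][n:6](C)[n:1]1>>CCCc1ccccc1[C:5]#[N+:1][N-:6]C.[N:3]#[N:2]`. The reactant is `CCCc1ccccc1-[c:5]1[n:3][n:2][n:6](C)[n:1]1`, and its heterocycle is a five-membered ring of one carbon atom and four nitrogen atoms. The products are `CCCc1ccccc1[C:5]#[N+:1][N-:6]C` and `[N:3]#[N:2]`, so one molecule goes in and two come out. As drawn, from left to right, this step is a loss of dinitrogen from a 2,5-disubstituted tetrazole to a nitrile imine. Going round the ring from the carbon, the labels run C5, N3, N2, N6, N1, and N1 is in turn bonded to C5. Each of the two bonds to be broken starts from a ring atom that carries a substituent: C5-N3 from the carbon, N6-N2 from the substituted nitrogen. C5 bears the aryl group, a phenyl ring with a propyl chain on the ring carbon next to the one bonded to C5. N6 bears a methyl group. N3, N2 and N1 bear no substituent; they are bare ring nitrogens. The neighbours of C5 in the ring are thus N3 and N1, and the neighbours of N6 are N2 and N1, which places N1 between the two substituted ring atoms. Cutting C5-N3 and N6-N2 opens the ring in two places and takes N2 and N3 out as one unit, still bonded to each other. That unit leaves as dinitrogen, where N2-N3 is drawn as a triple bond. What remains is an open chain that runs from C5 through N1 to N6. In it C5-N1 is drawn as a triple bond, where in the reactant it is a bond of the ring. No new link appears between atoms that were apart in the reactant: every bond of the products joins atoms already bonded in the ring or in its substituents. The reactant is drawn with no formal charges; the nitrile imine is drawn with a formal positive charge on N1 and a formal negative charge on N6. The aryl group stays on C5 and the methyl group stays on N6, and the propyl chain remains on its ring carbon, so both substituents of the reactant reach the nitrile imine as drawn. Counted from the minimum at the reactant end of the path, the energies are electronic, at B3LYP-D3(BJ)/def2-SVP in the gas phase; how far a bond has come is measured by the share made of its change in Wiberg bond order from end to end of the path. The barrier comes to 42.4 kcal/mol, the reaction energy to +21.9 kcal/mol. The saddle point in numbers: C5-N3 1.83 Å (bond order 0.51) and N6-N2 2.12 Å (bond order 0.35). On the mean the two breaking bonds have come 68% of their way at the saddle point; the 215 steps of its class computed alike show a median of 68%, eight of ten between 67% and 70%: this step lies at that median. Cut in two at their median reaction energy, +18.9 kcal/mol, these steps stand so: the less uphill half has its saddle points at a median of 68%, the other half at 68%: within a point of each other: in this class the two halves do not part; this step is of the more uphill half. Over 116 classes computed alike the classes' saddle points lie at a median of 27% in the most downhill third of the classes, by their median reaction energies (-107.7 kcal/mol to -31.9 kcal/mol), of 40% in the middle third and of 51% in the third at the uphill end (-6.0 kcal/mol to +37.8 kcal/mol); this step's class, at +18.9 kcal/mol, stands in the last third; for related steps textbooks know this direction, the more downhill the earlier the saddle point, as the Hammond postulate. Eight of ten or more of the steps of this step's class keep within 2 points of its median; allow for as much on a next step of the class.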